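`C[CH2:5][C:9](=O)[N:2]=[N+:8]=[N-:6]`

On the left, the carbonyl carbon C9 carries the methylene carbon C5 of an ethyl group on one side and N2, the inner end of an azide chain, on the other: `C[CH2:5][C:9](=O)[N:2]=[N+:8]=[N-:6]>>C[CH2:5][N:2]=[C:9]=O.[N:8]#[N:6]`. The step drawn here, read from left to right, is a Curtius rearrangement. The reactant `C[CH2:5][C:9](=O)[N:2]=[N+:8]=[N-:6]` is propanoyl azide, a single molecule whose chain runs N2, N8, N6, with a formal plus charge on N8 and a formal minus charge on N6. The products are two separate molecules: ethyl isocyanate `C[CH2:5][N:2]=[C:9]=O` and molecular nitrogen `[N:8]#[N:6]`. The bond C5-C9 breaks and the new bond C5-N2 forms: C5 passes from C9 to N2, taking its methyl group with it. The bond N2-N8 breaks as well, and N8 and N6 leave as a pair, joined by a triple bond and carrying no formal charge. C9-N2 rises to a double bond. On the product side, C9 has two neighbours, N2 and the oxygen, each doubly bonded. By reaction energy is meant the difference between the separate, relaxed molecules of the two sides; all energies are electronic energies in the gas phase; the two levels differ in how the energy is computed, not in the structures: the geometries are those of B3LYP-D3(BJ)/def2-SVP. This step's reaction energy is -43.0 kcal/mol at B3LYP-D3(BJ)/def2-SVP and -51.8 kcal/mol at ωB97M-V/def2-TZVP; that is a shift of -8.8 kcal/mol. For this class (224 counted steps), the median shift is -9.1 kcal/mol, with eight of ten between -9.6 kcal/mol and -8.6 kcal/mol; this step, one of those counted, lies inside that span. With a further step of this class in hand, the class's rule gives that step's reaction energy at ωB97M-V/def2-TZVP as the one at B3LYP-D3(BJ)/def2-SVP less 9.1 kcal/mol; 0.5 kcal/mol is the margin, as far as that span reaches from the median; that margin is on the change of level alone. Applied to this step, the rule turns -43.0 kcal/mol into -52.1 kcal/mol (less 9.1 kcal/mol); the calculation at ωB97M-V/def2-TZVP has -51.8 kcal/mol, 0.3 kcal/mol away, inside the margin.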